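`C[C:4]1=[CH:6][CH:7]=[CH:2]C1.FC(F)(F)[CH:1]=[O:8]>>C[C@@:4]12C[C@@H:2]([CH:7]=[CH:6]1)[O:8][C@@H:1]2C(F)(F)F`

`N#C[C:4]1=[CH:6][CH:7]=[CH:2]C1.FC(F)(F)[CH:1]=[O:8]>>N#C[C@:4]12C[C@H:2]([CH:7]=[CH:6]1)[O:8][C@H:1]2C(F)(F)F`

Read from left to right, both reactions drawn here are of one class: each is a hetero-Diels-Alder reaction of a diene with a heterodienophile.

In the methyl member and in the cyano member alike, the heterodienophile is trifluoroacetaldehyde, whose carbon C1 is double-bonded to O8 and carries a trifluoromethyl group and a hydrogen. The diene in each is a substituted cyclopentadiene, a five-membered carbon ring: C4 and C6 are joined by a double bond, as are C7 and C2, a single bond links C6 and C7, and a methylene carbon closes the ring from C2 back to C4. Two bonds form, C4-C1 and C2-O8, and a new six-membered ring closes through C4, C6, C7, C2, O8 and C1. In the same step C1-O8, C4-C6 and C7-C2 each drop to a single bond, and C6-C7 rises to a double bond. No pair of atoms comes apart. The one change between the members is the group on C4: a methyl group in the methyl member, a cyano group in the cyano member. C4 is an end of the diene and of the new bond C4-C1, and the group therefore stands directly on a reacting atom. Each product is bicyclic, with C4 and C2 as bridgeheads, linked by the methylene carbon, by C6-C7 and by C1-O8.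

The energies at both levels rest on the geometries optimised at B3LYP-D3(BJ)/def2-SVP; either member's barrier starts from the separated molecules; at 1.0 kcal/mol or less a gap counts as too close to call; the numbers compared are electronic energies in the gas phase. Each member's transition state is the exo one; the endo paths are not compared here. The barriers at B3LYP-D3(BJ)/def2-SVP are 8.6 kcal/mol for the methyl member and 13.9 kcal/mol for the cyano member: the methyl member has the lower one, by 5.3 kcal/mol. At B3LYP-D3(BJ)/def2-TZVP the barrier is 14.1 kcal/mol for the methyl member and 19.4 kcal/mol for the cyano member: the methyl member has the lower one, by 5.3 kcal/mol. With the change of level the methyl member's barrier moves by +5.5 kcal/mol and the cyano member's by +5.5 kcal/mol: taken as the cyano member's barrier less the methyl member's, the gap is +5.3 kcal/mol before the change and after, no move to the tenth. With 509 pairs of 516 reactions of this class counted, a single barrier moves by a median of 3.8 kcal/mol, the gap of a pair by a median of 0.3 kcal/mol, signs left aside; eight of ten gaps keep within 0.9 kcal/mol; where the gap is called at B3LYP-D3(BJ)/def2-SVP, in 357 pairs, the order holds at B3LYP-D3(BJ)/def2-TZVP in 334, turns in 1 and is too close to call in 22; this pair is one of those counted. When a further pair of the class is taken up, the gap at B3LYP-D3(BJ)/def2-SVP carries over to B3LYP-D3(BJ)/def2-TZVP as it is, within 0.9 kcal/mol in eight cases of ten; a single barrier is another matter: its median move, 3.8 kcal/mol, is at least twice the gap's, 0.3 kcal/mol; none of these numbers says how accurate either level is. Here the gap moves by 0.0 kcal/mol and so lies within the 0.9 kcal/mol that eight of ten keep; the pair's order holds: the methyl member has the lower barrier at B3LYP-D3(BJ)/def2-SVP and at B3LYP-D3(BJ)/def2-TZVP.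

How often such an estimate holds was counted on some computed cases of the class; for further cases it may hold less often.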